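The step under discussion is drawn as `COC(=O)[C:7]([C:2](C(C)=O)=[CH2:5])=[N+:9]=[N-:8]>>COC(=O)[C:7]1=[C:2](C(C)=O)[CH2:5][N:8]=[N:9]1`. The step drawn here, read from left to right, is a 1,5-electrocyclisation of a vinyldiazo compound to a 3H-pyrazole. In the reactant, C7 carries a methyl ester group and the diazo unit, whose inner nitrogen N9 bears the formal positive charge and whose outer nitrogen N8 bears the formal negative charge. C7 is singly bonded to C2, which carries an acetyl group and is doubly bonded to C5, a methylene end with two hydrogens. The atoms C5, C2, C7, N9 and N8 make up an open chain, with the methylene carbon and the outer nitrogen at its two ends. The new bond is C5-N8, and it closes a five-membered ring of those atoms. C5-C2 drops to a single bond, and C2-C7 rises to a double bond. In the product, the two nitrogens are uncharged and joined by a double bond, with N9 singly bonded to C7. Every barrier here is an electronic energy at B3LYP-D3(BJ)/def2-SVP; as its zero a barrier has the reactant at its lowest located minimum; the geometries are those optimised in the gas phase, and a solvent model enters by single-point energies on them. In a conductor-like polarizable continuum model of acetonitrile this step's barrier is 30.0 kcal/mol; in the SMD (solvation model based on density) continuum model of acetonitrile it is 29.6 kcal/mol: the change of model shifts the barrier by -0.4 kcal/mol. In the class as counted, 97 steps, the barrier shifts by a median of -0.6 kcal/mol, in eight of ten steps by -0.7 kcal/mol to -0.3 kcal/mol; this step, itself counted, lies within that span. For a further step that belongs to this class, the barrier in the conductor-like model of acetonitrile less 0.6 kcal/mol serves as the estimate of the one in the SMD model of acetonitrile, in most cases within 0.3 kcal/mol, the span's greatest distance from the median; the margin takes up the spread of the shift: how near a continuum model comes to a real solvent is another matter. Carried out on this step, the rule gives 30.0 kcal/mol less 0.6 kcal/mol, that is 29.4 kcal/mol, and the calculation in the SMD model of acetonitrile has 29.6 kcal/mol; the gap, 0.2 kcal/mol, lies inside the margin; the barrier in the conductor-like model of acetonitrile, left as it is, lies 0.4 kcal/mol from the value computed in the SMD model of acetonitrile.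

How often such an estimate holds was counted on some computed cases of the class; for further cases it may hold less often.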